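In `c1coc([S@@:9]([CH2:4][CH:6]=[CH2:8])=[O:3])n1>>c1coc([S:9][O:3][CH2:8][CH:6]=[CH2:4])n1`, three groups sit on the sulfur S9: the oxygen O3, an allyl chain attached through its methylene carbon C4, and an oxazole ring attached through the carbon that lies between the ring oxygen and the ring nitrogen. The step drawn here, read from left to right, is a [2,3]-sigmatropic rearrangement of an allylic sulfoxide or selenoxide (the Mislow-Evans type). The reactant is a sulfoxide with S9 drawn as a stereocentre, and the product as drawn has no stereocentre. In the reactant, the double bond of the allyl chain lies between C6 and C8; C6 carries one hydrogen, and C8 is a methylene end with two hydrogens. The product is an allyl sulfenate ester, in which S9 has two partners, the oxazole ring and O3, and O3 is bonded to C8. The new bond C8-O3 forms, and C4-S9 breaks. C6-C4 rises to a double bond, while C8-C6 and S9-O3 each drop to a single bond. At the saddle point, the reacting atoms S9, O3, C8, C6 and C4 form a ring of five atoms. Nothing was optimised in a solvent model: the gas-phase geometries are kept, and the energy in such a model is computed on them as they are; a barrier is counted from the reactant at its lowest located minimum; barriers are told in electronic energy, at B3LYP-D3(BJ)/def2-SVP. From the gas phase to a conductor-like polarizable continuum model of toluene this step's barrier goes from 10.7 kcal/mol to 11.7 kcal/mol: a change of +1.0 kcal/mol. Among the steps counted for the class, 157 in all, the shifts centre on a median of +1.5 kcal/mol, with eight of ten inside +1.0 kcal/mol to +1.8 kcal/mol; this step is one of the counted; it lies at the lower edge of that span. For a further step that belongs to this class, add 1.5 kcal/mol to the value in the gas phase, and the result estimates that step's barrier in the conductor-like model of toluene; that estimate has a margin of 0.5 kcal/mol, the farthest that the span runs from its median; the margin is on the shift alone, not on how true the continuum model is. Taking this step as the case, 10.7 kcal/mol plus 1.5 kcal/mol is 12.2 kcal/mol; the calculation in the conductor-like model of toluene gives 11.7 kcal/mol; the gap, 0.5 kcal/mol, lies inside the margin; with nothing added the gap would be 1.0 kcal/mol. B3LYP-D3(BJ)/def2-SVP puts this step's gas-phase barrier too low: on the same geometries ωB97M-V/def2-TZVP gives 22.6 kcal/mol.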